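Groups on the reacting atoms, straight off the drawing: `O=[C:4]1[CH2:6][C@@:9](c2ccccc2)(c2ccc(F)cc2)[O:7]1>>O=[C:4]=[O:7].Fc1ccc([C:9](c2ccccc2)=[CH2:6])cc1`. As drawn, from left to right, this step is a loss of carbon dioxide from a beta-lactone ([2+2] cycloreversion to an alkene).

Start at C9, the busiest atom. It is a quaternary carbon bearing a phenyl ring, a fluorophenyl ring with the fluorine para to the point of attachment, the ring oxygen O7 and the methylene carbon C6. Those are four different groups, so C9 is a stereocentre, and the reactant is drawn as one enantiomer. Next door, C6 carries two hydrogens and no substituent; its other two bonds go to C9 and C4. C4 is the carbonyl carbon: it holds the unlabelled oxygen by a double bond and is singly bonded to O7 and C6. The ester group therefore sits inside the ring.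

The ring has four members, and going around it the sides are C4-C6, C6-C9, C9-O7 and O7-C4. Note for later: all four sides are on the list of changing bonds. Two bonds break, C6-C4 and C9-O7, and they are opposite sides of the ring. The other two sides are also opposite each other: C6-C9 rises to a double bond, and O7-C4 rises to a double bond. Neither aryl ring takes part in any bond change, the carbon-fluorine bond is untouched, and the two hydrogens stay on C6.

One molecule gives two. New on the carbon dioxide side: C4 now bears two oxygens, each by a double bond. New on the alkene side: C9 bears its two aryl rings and a double bond to the methylene end C6, and it is a stereocentre no more.

Both barriers count from the reactant at its lowest located minimum, at B3LYP-D3(BJ)/def2-SVP in the gas phase, with geometries and harmonic frequencies of that level; in this class one molecule passes through the saddle point. Vibrations keep half a quantum each even at absolute zero: the zero-point energy; its change on the way to the saddle point goes into the barrier. 26.6 kcal/mol in electronic energy, 24.7 kcal/mol with zero-point energy: a correction of -1.9 kcal/mol. Over 170 counted reactions of the class: a median of -2.4 kcal/mol, -2.8 kcal/mol to -2.0 kcal/mol for four in five. For a further reaction of the class: its electronic barrier less 2.4 kcal/mol, margin 0.4 kcal/mol: enough in at least four of five counted reactions. For this reaction the median correction gives 24.2 kcal/mol, the computed barrier 24.7 kcal/mol: a gap of 0.5 kcal/mol, outside the margin. On the same geometries the more reliable ωB97M-V/def2-TZVP gives this step an electronic barrier of 34.0 kcal/mol.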